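Here is the structure: `COc1ccc(S(=O)(=O)[NH:1][c:8]2ccc[n:4][c:6]2-[c:2]2[c:5]([O:3]C)ccc[c:7]2[O:9]C)cc1`. Start at the methoxy group on the far end and walk inward. It sits on a benzene ring, and across that ring hangs a sulfonyl group. The sulfonyl sulfur carries a nitrogen bearing H1, and that nitrogen is attached to C8 of a pyridine ring. Step from C8 to C6, the ring carbon bonded to N4, and the next bond out, C6-C2, is the moving part: it ties the pyridine to another benzene ring. The step is a biaryl-type turn through the plane. Next to the axis, C5 bears a methoxy group, C7 bears a methoxy group, C8 bears a nitrogen substituent and N4 is bare. Going through the plane brings C8 past C7 and N4 past C5. The source of both geometries and energies is OrbMol v2, a neural network potential.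

The forecaster began with the flanks of the moving bond: every position beside it held something bigger than hydrogen except the bare ring nitrogen, which carried only a lone pair. It reckoned the rings would start well twisted but short of square, with the sulfonamide hydrogen leaning toward O9 or the face of the benzene ring and tugging the geometry off perpendicular. Passing through the plane looked like forcing both contacts at once, and the serious one was the sulfonamide nitrogen on C8 pressed against O9, partly eased by its hydrogen pointing at O9 and the sulfonyl group swinging out of the plane. N4 meeting O3 seemed cheap in bulk, though it added lone-pair repulsion, and the methyl ends of the methoxy groups could stay turned away. The forecaster also counted on ring bending and a stretched central bond, with only slight conjugation gained at the pyridine. Small oxygen and nitrogen substituents plus the relief at N4 led it to call the barrier moderate, below that of a biaryl blocked at every flank.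

How far do the rings actually turn? The angle between the two ring planes is about 60° before the turn, 7° at the saddle and about 60° after the turn. On the twist at the start the forecaster named 70°, which is about 10° too wide. At the transition state the dihedral angle C8-C6-C2-C5 comes to -178°. Now the contacts, one flank at a time. Where C8 passes C7, H1···O9 closes to 1.71 Å at the saddle point. Where N4 passes C5, N4···O3 closes to 2.47 Å at the saddle. The bond and the angle beside it come next. C6-C2 is 1.49 Å before the turn, 1.52 Å at the transition state and 1.49 Å after the turn. The angle C6-C2-C5 runs from 122° before the turn to 119° at the saddle and to 119° after the turn. Which methoxy oxygen keeps H1 company along the way? H1···O3 is 2.1 Å before the turn, 5.3 Å at the saddle point and 4.5 Å after the turn. H1···O9 is 1.7 Å in the transition structure, against 4.5 Å before the turn and 2.1 Å after the turn. The potential aims to copy ωB97M-V in def2-TZVPD. Now for the energy. Energies are gas-phase electronic energy, measured from the first minimum. The turn costs a barrier of 24.1 kcal/mol. One initial conformer lies behind the barrier. The guess for the barrier, 16.0 kcal/mol, lay 8.1 kcal/mol too low. End minus start comes to 0.0 kcal/mol, and the two count as level. One ring is symmetric about the axis in the drawing, so a turn in the opposite sense brings equivalent atoms together; it was not computed.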